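`C[Se@:7](=[O:2])[CH2:6]/[CH:8]=[CH:5]/c1ccc([N+](=O)[O-])cc1`

The bonds of this step change within a ring of five atoms, O2, Se7, C6, C8 and C5, in the reaction `C[Se@:7](=[O:2])[CH2:6]/[CH:8]=[CH:5]/c1ccc([N+](=O)[O-])cc1>>C[Se:7][O:2][C@H:5](c1ccc([N+](=O)[O-])cc1)[CH:8]=[CH2:6]`. As drawn, from left to right, this step is a [2,3]-sigmatropic rearrangement of an allylic sulfoxide or selenoxide (the Mislow-Evans type). In the reactant, Se7 carries a methyl group, O2 and C6; C6 is joined to C8, and C8 is double-bonded to C5, which bears the nitro-substituted benzene ring. Reading the two sides, C5-O2 forms and C6-Se7 breaks. In the same step, C8-C6 rises to a double bond, C5-C8 drops to a single bond and Se7-O2 drops to a single bond. How high is the saddle point between these two structures? And how far does that figure move with the kind of energy, the level and the medium?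

To fix terms, unless something else is named, an energy here is an electronic energy at ωB97M-V/def2-TZVP on geometries from B3LYP-D3(BJ)/def2-SVP in the gas phase and a barrier is counted from the minimum at the reactant end of the path. On that footing, the calculation finds a 16.3 kcal/mol barrier above the minimum at the reactant end of the path, in electronic energy at ωB97M-V/def2-TZVP//B3LYP-D3(BJ)/def2-SVP in the gas phase.

Zero-point energy is the next term to enter, and with it the step has a 15.7 kcal/mol barrier above the minimum at the reactant end of the path, in electronic energy with zero-point energy at ωB97M-V/def2-TZVP//B3LYP-D3(BJ)/def2-SVP in the gas phase. Next in the sequence comes a 15.4 kcal/mol barrier above the minimum at the reactant end of the path, in enthalpy at ωB97M-V/def2-TZVP//B3LYP-D3(BJ)/def2-SVP in the gas phase. Then the saddle point stands at a 16.1 kcal/mol barrier above the minimum at the reactant end of the path, in free energy (harmonic, 1 atm) at ωB97M-V/def2-TZVP//B3LYP-D3(BJ)/def2-SVP in the gas phase. The treatment of low modes after Grimme gives each vibration an entropy between that of a harmonic oscillator and that of a free rotor, closer to the rotor the softer the vibration, while zero-point energy and enthalpy stay harmonic. With that treatment the computed value is a 15.9 kcal/mol barrier above the minimum at the reactant end of the path, in free energy (low modes after Grimme, 1 atm) at ωB97M-V/def2-TZVP//B3LYP-D3(BJ)/def2-SVP in the gas phase. Changing the standard state brings a 16.1 kcal/mol barrier above the minimum at the reactant end of the path, in free energy (harmonic, 1 M) at ωB97M-V/def2-TZVP//B3LYP-D3(BJ)/def2-SVP in the gas phase. That change, made on the treatment after Grimme, brings a 15.9 kcal/mol barrier above the minimum at the reactant end of the path, in free energy (low modes after Grimme, 1 M) at ωB97M-V/def2-TZVP//B3LYP-D3(BJ)/def2-SVP in the gas phase. The same comparison can be made at the level of the geometries. There, at B3LYP-D3(BJ)/def2-SVP in the gas phase, free energy (low modes after Grimme, 1 M) in place of electronic energy moves the barrier, counted from the minimum at the reactant end of the path, by 0.4 kcal/mol: the two values count as about the same.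

What happens when the structures stay and the level of theory changes? The barrier in electronic energy above the minimum at the reactant end of the path in the gas phase, always with the saddle point and the minima on both sides as optimised at B3LYP-D3(BJ)/def2-SVP, comes to 8.3 kcal/mol at B3LYP-D3(BJ)/def2-SVP, 8.5 kcal/mol at B3LYP-D3(BJ)/6-31G(d), 11.6 kcal/mol at PBE0-D3(BJ)/def2-SVP and 16.3 kcal/mol at ωB97M-V/def2-TZVP. For a change of basis set, with B3LYP-D3(BJ)/def2-SVP as the reference, B3LYP-D3(BJ)/6-31G(d)//B3LYP-D3(BJ)/def2-SVP moves the barrier, counted from the minimum at the reactant end of the path, by no more than 0.2 kcal/mol, in electronic energy in the gas phase: the two values count as about the same. For a change of functional, with B3LYP-D3(BJ)/def2-SVP as the reference, PBE0-D3(BJ)/def2-SVP//B3LYP-D3(BJ)/def2-SVP gives a barrier, counted from the minimum at the reactant end of the path, that is 3.3 kcal/mol higher, in electronic energy in the gas phase.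

The medium is the remaining question. For toluene, at B3LYP-D3(BJ)/def2-SVP, in electronic energy, a conductor-like polarizable continuum model of toluene in place of the gas phase raises the barrier, counted from the minimum at the reactant end of the path, by 1.8 kcal/mol. With the second model of that solvent, at B3LYP-D3(BJ)/def2-SVP, in electronic energy, the SMD (solvation model based on density) continuum model of toluene in place of the gas phase raises the barrier, counted from the minimum at the reactant end of the path, by 2.0 kcal/mol. Turning to acetonitrile, at B3LYP-D3(BJ)/def2-SVP, in electronic energy, a conductor-like polarizable continuum model of acetonitrile in place of the gas phase raises the barrier, counted from the minimum at the reactant end of the path, by 3.5 kcal/mol. With the second model of this solvent, at B3LYP-D3(BJ)/def2-SVP, in electronic energy, the SMD (solvation model based on density) continuum model of acetonitrile in place of the gas phase raises the barrier, counted from the minimum at the reactant end of the path, by 3.8 kcal/mol.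

Where does the step lead? The step shows a reaction energy of -13.5 kcal/mol between the minima at the two ends of the path, in electronic energy at B3LYP-D3(BJ)/def2-SVP in the gas phase. It also shows a reaction energy of -12.6 kcal/mol between the minima at the two ends of the path, in electronic energy at ωB97M-V/def2-TZVP//B3LYP-D3(BJ)/def2-SVP in the gas phase.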